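On seeing `C/C=C(/N)NC=C(C)C` beside `C=C(C)C1NC1(N)CC`, the forecaster thought of an intramolecular ene-type rearrangement. What has to be known before anything is guessed? Which bonds change, and that can be read from the labelled drawing `C[C:8](=[CH:7]N/[C:4](N)=[CH:2]\C)[CH3:3]>>C[C:8]([CH:7]1N[C:4]1(N)[CH2:2]C)=[CH2:3]`. H3 sits on the methyl carbon C3 in the reactant and on C2 in the product, so C3-H3 breaks and C2-H3 forms. C4-C7 forms as well. C4 and C7 both carry the same bridging nitrogen in the reactant, so the new bond closes a three-membered ring. The reacting atoms H3, C3, C8, C7, C4 and C2 make up a ring of six at the saddle point.

How high would the barrier be? The forecaster reasoned that the three-membered nitrogen ring would be costly and that the conjugation of the two enamine units would be given up. It mistakenly took both C4 and C7 to be electron-rich (the electron-rich carbons of these enamine units are C2 and C8), and so reasoned that no polar help for the transition state should be available. The forecaster pictured a six-atom array distorted by the nitrogen bridge, and it concluded that the barrier should be high.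

Where would the saddle point lie? The forecaster argued that a step with a product above the reactant should have a late transition state. It expected C3-H3 to be substantially stretched there and C2-H3 to be close to its final length.

Now to what the calculation gives, geometry first. The saddle point shows lengths of 1.46 Å for C2-H3 and 2.09 Å for C4-C7 and 1.48 Å for C3-H3 at the transition state. Lengths alone do not tell how far each bond has changed, and for that a convention is needed: bond orders are Wiberg bond orders in the IAO basis and charges are IAO charges, at B3LYP-D3(BJ)/def2-SVP on the data set's geometries. On the hydrogen shift: C3-H3 has made 52% of its change in bond order at the transition state, and C2-H3 has made 47% of its change in bond order. On the ring bond: C4-C7 has made 24% of its change in bond order. The calculation also gives a synchronicity of 0.79 at the transition state.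

What do the energies refer to? The convention: barriers are counted from the reactant as the data set optimised it on its own; unless something else is named they are given in electronic energy, in the gas phase, at B3LYP-D3/TZVP. The RGD1 data set gives the energies, at B3LYP-D3/TZVP; ours, on the set's geometries, are the bond orders and charges, at B3LYP-D3(BJ)/def2-SVP; the set assigned the saddle point to this reaction with a trained classifier, and it reports no path followed from it at a DFT level. With that fixed, the calculation gives a barrier in electronic energy at B3LYP-D3/TZVP in the gas phase (above the reactant as the data set optimised it on its own) that comes to 72.8 kcal/mol. For the two sides it gives a reaction energy in electronic energy at B3LYP-D3/TZVP in the gas phase (between the molecules of the two sides, each as the data set optimised it on its own) that comes to 16.2 kcal/mol. The way back has a 56.6 kcal/mol reverse barrier in electronic energy at B3LYP-D3/TZVP in the gas phase (above the product as the data set optimised it on its own).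

What became of each item? On the barrier: the blind forecast of 48.0 kcal/mol for the barrier in electronic energy at B3LYP-D3/TZVP in the gas phase (above the reactant as the data set optimised it on its own) was 24.8 kcal/mol too low. On the look of the transition state: the blind forecast that the transition state would be late does not hold: the saddle point is central. On the forming bond to hydrogen: the blind forecast of 1.32 Å for C2-H3 at the transition state was 0.14 Å too short, which counts as a hit. On the breaking bond to hydrogen: the forecast of 1.45 Å for C3-H3 was 0.03 Å too short, which counts as a hit.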